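How high is the barrier when two molecules of methylketene join, and how far does it differ from one surrounding to another?

Take the drawing and look at what sits on each reacting atom: `C[CH:4]=[C:9]=O.CC=[C:6]=[O:3]>>C/C=[C:6]1\[C@@H:4](C)[C:9](=O)[O:3]1`. The two reactants are the same compound, a ketene with a methyl group on its end carbon, but the labels mark different atoms in each. In one molecule the labels stand on C4 and C9. C4 carries a methyl group and a hydrogen and is doubly bonded to C9, and C9 is doubly bonded on its other side to an oxygen that bears no label. In the other molecule the labels stand on C6 and O3. C6 is the central carbon of its ketene, doubly bonded on one side to a carbon with a methyl group and a hydrogen, and on the other side to O3, a terminal oxygen with nothing else on it.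

Now trace those atoms into the product. Two bonds form: C4-C6 and C9-O3. C4-C9 drops to a single bond, and C6-O3 drops to a single bond. So one molecule puts in its carbon-carbon double bond and the other its carbon-oxygen double bond. The product as drawn is a four-membered ring of three carbons and one oxygen, a lactone. C9 keeps its unlabelled oxygen as a carbonyl group, and C6 keeps its double bond to the methyl-bearing carbon, which stands outside the ring. O3 ends up between C6 and C9, and C4 bridges the same two carbons on the opposite side. C4 now has four different neighbours, its methyl group, its hydrogen, C6 and C9, and the drawing marks it as a stereocentre.

Each number in a solvent rests on single points at the gas-phase geometries, in electronic energy at B3LYP-D3(BJ)/def2-SVP, and is set against the gas phase; the barrier is counted from the complex of the two partners; up to 0.5 kcal/mol counts as about the same. For the step from the two ketenes to this lactone, the calculation finds a barrier of 23.4 kcal/mol in the gas phase. Acetonitrile lowers the barrier by 6.8 kcal/mol in the conductor-like model and lowers it by 6.7 kcal/mol in SMD. Toluene lowers the barrier by 3.5 kcal/mol in the conductor-like model and lowers it by 2.9 kcal/mol in SMD. Acetonitrile leaves the barrier 3.3 kcal/mol below where toluene leaves it, both in the conductor-like model. Charges are IAO charges. The labelled atoms are C4 and C9 of one ketene and C6 and O3 of the other: C4-C6 and C9-O3 form, C4-C9 drops to a single bond, and C6-O3 drops to a single bond. The labelled atoms bear about as much charge, whatever its sign, at the transition state as at the reactant end of the path. In every 100 steps computed alike whose labelled atoms bear about as much charge, signs aside, at the transition state, acetonitrile in the conductor-like model lowers the barrier in 51, raises it in 16 and leaves it about the same in 33: this step belongs to the 51 with the lower barrier; in SMD acetonitrile lowers this step's barrier.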